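Two bonds form in `C[C:9](=[N:1]/N)/[C:4](C)=[CH:6]/N>>C[C:9]12[N:1](N)[C:4]1(C)[CH:6]2N`: C9-C6 and C4-N1. The open chain on the left is a hydrazone joined by a single bond to an enamine; each of the two inner carbons carries a methyl group. On the right stands a bicycle made of a three-membered carbon ring and a three-membered ring with one nitrogen, fused along the bond between the two methyl-bearing carbons. The carbon-nitrogen double bond and the carbon-carbon double bond of the chain are both drawn single in the bicycle.

In e, and in the order reactant end of the path, transition state, product end, the labelled atoms bear these IAO charges, at B3LYP-D3(BJ)/def2-SVP: C6 -0.03, -0.03, -0.04; C4 -0.12, -0.24, 0.10; N1 -0.21, -0.10, -0.22; C9 0.10, 0.13, 0.10.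

C4 is the methyl-bearing carbon of the enamine double bond, next to the hydrazone carbon. N1 is the imine nitrogen of the hydrazone, and it carries the terminal amino group. For these two atoms the calculation shows that of the three places it is at the transition state that C4 is most negative: 0.12 e beyond the reactant end of the path, 0.34 e beyond the product end; of the three places it is at the transition state that N1 is most positive: 0.11 e beyond the reactant end of the path, 0.12 e beyond the product end.

In the same order, the Wiberg orders (IAO basis, at B3LYP-D3(BJ)/def2-SVP) of the bonds that change: C9-C6 0.01, 0.94, 0.94; C4-N1 0.04, 0.32, 0.95; C4-C6 1.67, 0.99, 0.94; C9-N1 1.75, 1.37, 0.95.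

C9-C6 links the hydrazone carbon to the enamine carbon that bears the amino group, and it closes the three-membered carbon ring. C4-N1 closes the three-membered ring with the nitrogen in it. In the computed orders, at the transition state C9-C6, which forms, has gone through 100% of its change in bond order, the most among the bonds that form or break, and C4-N1, which forms, through 31%, the least.

The four reacting atoms C9, N1, C4 and C6 make up a ring of four at the saddle point, and both forming bonds are sides of it. In the vibrational analysis of that structure, the transition state has a single imaginary frequency of 467i cm-1; of the stretching of the two forming bonds in that mode C4-N1 makes up the largest share, 99%.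

The methyl-bearing enamine carbon and the imine nitrogen of the hydrazone meet again in the bonds: the bond least far along, C4-N1, joins C4 and N1.

From the open chain with its hydrazone and enamine groups to the saddle point of the ring closure, the calculation finds an 84.1 kcal/mol barrier in electronic energy above the minimum at the reactant end of the path at ωB97M-V/def2-TZVP//B3LYP-D3(BJ)/def2-SVP in the gas phase.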